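Which bonds have to be made and broken in `COC(=O)[C:6](/[CH:9]=[N:4]/c1cccc(Cl)c1)=[N+:2]=[N-:1]>>COC(=O)[c:6]1[cH:9][n:4](-c2cccc(Cl)c2)[n:1][n:2]1`? N4-N1 is the one new bond: the end nitrogen of the diazo unit closes onto the imine nitrogen, and no atom leaves. C9-C6 rises to a double bond, and N4-C9 and C6-N2 each drop to a single bond. Count the ring of the product: C6, C9, N4, N1 and N2, five atoms. The ester group stays on C6, the chlorophenyl group stays on N4, and C9 keeps its hydrogen.

The step drawn here, read from left to right, is a ring closure of an alpha-diazoimine to a 1,2,3-triazole.

A drawing of the two ends gives no height for the path between them, so a sceptic has two things to ask. How high is the saddle point? And how much of that number belongs to the level at which it is stated? Before trusting any value, one has to know where the structures come from. The saddle point and the minima on both sides were optimised at one level, and every other level is a single point on those geometries. Throughout, the level is B3LYP-D3(BJ)/def2-SVP in the gas phase and the energies are given in electronic energy, unless something else is named; a barrier is counted from the reactant at its lowest located minimum.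

Start from the geometry's own level, where the calculation has a barrier of 7.4 kcal/mol in electronic energy above the reactant at its lowest located minimum at B3LYP-D3(BJ)/def2-SVP in the gas phase. What comes out on the same geometries with a different basis set? That single point yields a barrier of 8.5 kcal/mol in electronic energy above the reactant at its lowest located minimum at B3LYP-D3(BJ)/def2-TZVP//B3LYP-D3(BJ)/def2-SVP in the gas phase. The next level to question brings a barrier of 8.5 kcal/mol in electronic energy above the reactant at its lowest located minimum at PBE0-D3(BJ)/def2-TZVP//B3LYP-D3(BJ)/def2-SVP in the gas phase. A third single point stands at a barrier of 10.1 kcal/mol in electronic energy above the reactant at its lowest located minimum at ωB97M-V/def2-TZVP//B3LYP-D3(BJ)/def2-SVP in the gas phase. The remaining level reports a barrier of 9.9 kcal/mol in electronic energy above the reactant at its lowest located minimum at ωB97X-D/6-311+G(d,p)//B3LYP-D3(BJ)/def2-SVP in the gas phase.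

The same doubt applies to the far end of the step. What separates the open diazo compound from the triazole? The geometry's own level assigns a reaction energy of -13.1 kcal/mol in electronic energy between the separate, relaxed molecules of the two sides at B3LYP-D3(BJ)/def2-SVP in the gas phase. Its first single point assigns a reaction energy of -10.8 kcal/mol in electronic energy between the separate, relaxed molecules of the two sides at B3LYP-D3(BJ)/def2-TZVP//B3LYP-D3(BJ)/def2-SVP in the gas phase. The next entry is a reaction energy of -17.6 kcal/mol in electronic energy between the separate, relaxed molecules of the two sides at PBE0-D3(BJ)/def2-TZVP//B3LYP-D3(BJ)/def2-SVP in the gas phase. After it comes a reaction energy of -17.6 kcal/mol in electronic energy between the separate, relaxed molecules of the two sides at ωB97M-V/def2-TZVP//B3LYP-D3(BJ)/def2-SVP in the gas phase. The remaining level closes the series with a reaction energy of -16.6 kcal/mol in electronic energy between the separate, relaxed molecules of the two sides at ωB97X-D/6-311+G(d,p)//B3LYP-D3(BJ)/def2-SVP in the gas phase.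

Back to the saddle point, then. What does each single point change against the geometry's own level? Take them in the same order as before. For the first of them, in electronic energy in the gas phase, the change from B3LYP-D3(BJ)/def2-SVP to B3LYP-D3(BJ)/def2-TZVP//B3LYP-D3(BJ)/def2-SVP raises the barrier, counted from the reactant at its lowest located minimum, by 1.1 kcal/mol. For the second, in electronic energy in the gas phase, the change from B3LYP-D3(BJ)/def2-SVP to PBE0-D3(BJ)/def2-TZVP//B3LYP-D3(BJ)/def2-SVP raises the barrier, counted from the reactant at its lowest located minimum, by 1.1 kcal/mol. For the third, in electronic energy in the gas phase, the change from B3LYP-D3(BJ)/def2-SVP to ωB97M-V/def2-TZVP//B3LYP-D3(BJ)/def2-SVP raises the barrier, counted from the reactant at its lowest located minimum, by 2.7 kcal/mol. For the fourth, in electronic energy in the gas phase, the change from B3LYP-D3(BJ)/def2-SVP to ωB97X-D/6-311+G(d,p)//B3LYP-D3(BJ)/def2-SVP raises the barrier, counted from the reactant at its lowest located minimum, by 2.5 kcal/mol.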